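Student: In this hydrogen transfer from methanol to methacrylic acid, what happens to the four bonds to hydrogen along the way, and how high is the climb?

Let us start with what the drawings tell us. The two partners are `[OH:2][CH3:3]` and `C=C(C)[C:8](O)=[O:1]`. In the alcohol, O2 carries H2 and is bonded to C3, and C3 carries H3 along with two further hydrogens. In the acid, C8 is the carboxyl carbon. It is doubly bonded to O1, it bears a hydroxyl group, and its third neighbour is the alkene carbon that holds the methyl group and the terminal methylene end. The alkene itself appears unchanged on both sides of the arrow.

The products are `[O:2]=[CH2:3]` and `C=C(C)[CH:8](O)[OH:1]`. Comparing them with the starting materials gives the list of changes. H3-C8 forms and H2-O1 forms. C3-H3 breaks and O2-H2 breaks. C3-O2 rises to a double bond, and C8-O1 drops to a single bond. So two hydrogens leave the alcohol, one from carbon and one from oxygen, and both arrive on the carboxyl group, one on carbon and one on oxygen. The atoms involved are C3, H3, C8, O1, H2 and O2, and at the transition state they form a ring of six atoms.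

That leaves several things open. Does the path have one stage or several? Where on it does the transition state lie? How do the two bonds of each travelling hydrogen compare there? And how high is the barrier?

Two conventions are needed: charges are IAO charges and bond orders are Wiberg bond orders in the IAO basis, and energies are given in electronic energy at B3LYP-D3(BJ)/def2-SVP in the gas phase, unless something else is named, and a barrier is counted from the complex of the two partners.

Look at the reactant end of the path, at the distances from each hydrogen to its old and its new partner: at 2% of the stretch of the path in which the bonds change the electronic energy at B3LYP-D3(BJ)/def2-SVP in the gas phase is 23.4 kcal/mol above the complex of the two partners, with H3-C8 at 1.87 Å (bond order 0.05), H2-O1 at 1.54 Å (0.14), C3-H3 at 1.11 Å (0.90), O2-H2 at 0.98 Å (0.74).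

On the number of stages, the path has a single stage. As to location, the transition state lies at 42% of the stretch of the path in which the bonds change, and judged by how far the bond changes have come, the transition state is late.

Now take each hydrogen in turn at the saddle point. For the one travelling between the carbons, at the transition state, C3-H3 and H3-C8 are about equally far along. For the one travelling between the oxygens, H2-O1 and O2-H2 are about equally far along at the transition state.

What does the summit cost? The calculation finds a 53.2 kcal/mol barrier in electronic energy above the complex of the two partners at B3LYP-D3(BJ)/def2-SVP in the gas phase. A second energy evaluation on the same geometry yields a 55.3 kcal/mol barrier in electronic energy above the complex of the two partners at ωB97M-V/def2-TZVP//B3LYP-D3(BJ)/def2-SVP in the gas phase.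

Finally, go to the product end and read the same four distances again, with the energy beside them: at 100% of the stretch of the path in which the bonds change the electronic energy at B3LYP-D3(BJ)/def2-SVP in the gas phase is 44.5 kcal/mol above the complex of the two partners, with H3-C8 at 1.13 Å (bond order 0.84), H2-O1 at 0.98 Å (0.78), C3-H3 at 1.84 Å (0.08), O2-H2 at 1.74 Å (0.09).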